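`COc1ccc(/[CH:7]=[CH:1]/[CH2:9][S:6][C:2]#[N:8])cc1`

A: N8-C7 has to form and S6-C9 has to break. In `COc1ccc(/[CH:7]=[CH:1]/[CH2:9][S:6][C:2]#[N:8])cc1`, S6 carries the cyano group, whose nitrogen is N8, and C7 is the carbon joined to the methoxyphenyl ring.

B: What happens to the bonds between those ends?

A: C1-C7 drops to a single bond, C9-C1 rises to a double bond, C2-S6 rises to a double bond, and N8-C2 drops to a double bond. The result is `C=C[C@H](N=C=S)c1ccc(OC)cc1`.

B: And the transition state?

A: At the saddle point the reacting atoms form a ring of six atoms. That saddle point and the minima on both sides were optimised at B3LYP-D3(BJ)/def2-SVP, and every other level here is a single point on those geometries.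

B: Then two questions stay open. How high is the barrier at the level of the geometry, and what does each other level give for the barrier and the reaction energy?

A: Begin with the level of the geometry. The level is B3LYP-D3(BJ)/def2-SVP in the gas phase and the energies are given in electronic energy, unless something else is named; a barrier is counted from the reactant at its lowest located minimum. The calculation gives a barrier in electronic energy above the reactant at its lowest located minimum at B3LYP-D3(BJ)/def2-SVP in the gas phase that comes to 16.7 kcal/mol.

B: And the step as a whole?

A: It comes out with a -6.2 kcal/mol reaction energy in electronic energy between the separate, relaxed molecules of the two sides at B3LYP-D3(BJ)/def2-SVP in the gas phase.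

B: Now keep those structures. What does M06-2X/6-311+G(d,p) give?

A: The single points yield a barrier in electronic energy above the reactant at its lowest located minimum at M06-2X/6-311+G(d,p)//B3LYP-D3(BJ)/def2-SVP in the gas phase that comes to 23.7 kcal/mol. For the step as a whole they give a -2.3 kcal/mol reaction energy in electronic energy between the separate, relaxed molecules of the two sides at M06-2X/6-311+G(d,p)//B3LYP-D3(BJ)/def2-SVP in the gas phase. In electronic energy in the gas phase, the change from B3LYP-D3(BJ)/def2-SVP to M06-2X/6-311+G(d,p)//B3LYP-D3(BJ)/def2-SVP raises the barrier, counted from the reactant at its lowest located minimum, by 7.0 kcal/mol.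

B: Keep that method and turn to the other basis set: what about M06-2X/def2-TZVP?

A: Here the step has a barrier in electronic energy above the reactant at its lowest located minimum at M06-2X/def2-TZVP//B3LYP-D3(BJ)/def2-SVP in the gas phase that comes to 24.8 kcal/mol. Beside it stands a -1.4 kcal/mol reaction energy in electronic energy between the separate, relaxed molecules of the two sides at M06-2X/def2-TZVP//B3LYP-D3(BJ)/def2-SVP in the gas phase. In electronic energy in the gas phase, the change from B3LYP-D3(BJ)/def2-SVP to M06-2X/def2-TZVP//B3LYP-D3(BJ)/def2-SVP raises the barrier, counted from the reactant at its lowest located minimum, by 8.0 kcal/mol.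

B: On to the next method: what does PBE0-D3(BJ)/def2-SVP give?

A: The saddle point now stands at a barrier in electronic energy above the reactant at its lowest located minimum at PBE0-D3(BJ)/def2-SVP//B3LYP-D3(BJ)/def2-SVP in the gas phase that comes to 20.4 kcal/mol. The two sides are separated by a -7.3 kcal/mol reaction energy in electronic energy between the separate, relaxed molecules of the two sides at PBE0-D3(BJ)/def2-SVP//B3LYP-D3(BJ)/def2-SVP in the gas phase. In electronic energy in the gas phase, the change from B3LYP-D3(BJ)/def2-SVP to PBE0-D3(BJ)/def2-SVP//B3LYP-D3(BJ)/def2-SVP raises the barrier, counted from the reactant at its lowest located minimum, by 3.7 kcal/mol.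

B: And its partner, PBE0-D3(BJ)/def2-TZVP?

A: The single points give a barrier in electronic energy above the reactant at its lowest located minimum at PBE0-D3(BJ)/def2-TZVP//B3LYP-D3(BJ)/def2-SVP in the gas phase that comes to 21.2 kcal/mol. The whole step carries a -2.6 kcal/mol reaction energy in electronic energy between the separate, relaxed molecules of the two sides at PBE0-D3(BJ)/def2-TZVP//B3LYP-D3(BJ)/def2-SVP in the gas phase. In electronic energy in the gas phase, the change from B3LYP-D3(BJ)/def2-SVP to PBE0-D3(BJ)/def2-TZVP//B3LYP-D3(BJ)/def2-SVP raises the barrier, counted from the reactant at its lowest located minimum, by 4.5 kcal/mol.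

B: One level remains. What does ωB97X-D/6-311+G(d,p) give?

A: On those structures the step has a barrier in electronic energy above the reactant at its lowest located minimum at ωB97X-D/6-311+G(d,p)//B3LYP-D3(BJ)/def2-SVP in the gas phase that comes to 23.5 kcal/mol. For the two sides the calculation finds a -3.8 kcal/mol reaction energy in electronic energy between the separate, relaxed molecules of the two sides at ωB97X-D/6-311+G(d,p)//B3LYP-D3(BJ)/def2-SVP in the gas phase. In electronic energy in the gas phase, the change from B3LYP-D3(BJ)/def2-SVP to ωB97X-D/6-311+G(d,p)//B3LYP-D3(BJ)/def2-SVP raises the barrier, counted from the reactant at its lowest located minimum, by 6.8 kcal/mol.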